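What did the forecaster have in front of it? Two drawn molecules, the list of bonds that change, and the question. No geometry, no energy, no charge. I start from the same place.

Partner A is `COC(=O)[C:9](C#N)=[N+:7]=[N-:2]`, which bears N2, N7 and C9, and partner B is `[CH:1]#[C:3]OCC`, which bears C1 and C3. I read the drawings. In partner A, C9 carries a cyano group and an ester group, and it is joined to N7, which is joined to the terminal N2. In partner B, C3 carries the ethoxy oxygen and C1 is the terminal carbon with its hydrogen. The product is `CCO[C:3]1=[CH:1][C@@:9](C#N)(C(=O)OC)[N:7]=[N:2]1`. C9-C1 forms. N2-C3 forms. That closes a ring through C9, N7, N2, C3 and C1, and C9 ends with four substituents. Good. The connectivity is settled, and I move on to what cannot be read off.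

Now the forecast. The forecaster reasoned, probably mistakenly, that the cyano and ester groups should make C9 the electrophilic end of partner A; in such a diazo compound that end is normally the terminal N2. It thought the ethoxy oxygen would push electron density onto C1. The forecaster concluded that the attack of C1 on C9 should be the main interaction. It therefore expected the carbon-carbon contact to be clearly tighter at the saddle point than the nitrogen-carbon contact, and it expected the ring to close on the nitrogen side only beyond the saddle point. The forecaster argued that such a well-paired couple should react easily, and it guessed the climb from the complex accordingly. To the forecaster, the position of the saddle point along the path should be central.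

That is the expectation. I turn to the optimised saddle point and take the geometry bond by bond. The reacting atoms form a ring of five atoms there, with the ester carbonyl group s-trans to the C9-N7 bond. The carbon-carbon contact comes out as C9-C1 measuring 2.24 Å at the transition state. The forecast of 2.15 Å for C9-C1 was 0.09 Å too short, which counts as a hit. Next the other contact. The same structure has N2-C3 measuring 2.28 Å. On this distance, the forecast of 2.65 Å for N2-C3 was 0.37 Å too long. For scale I note the far end, where the ring has C9-C1 measuring 1.50 Å at the product end of the path and N2-C3 measuring 1.43 Å.

Distances are one measure. How far have the bonds come in electronic terms? A convention is needed here: by bond order is meant the Wiberg bond order in the IAO basis, by charge the IAO charge, at B3LYP-D3(BJ)/def2-SVP. With that fixed, the bond order of C9-C1 at the transition state, 0.28, and that of N2-C3, 0.27, are about the same. As shares of the whole change, C9-C1 stands at 28% of its change in bond order at the transition state, and N2-C3 stands at 25% of its change in bond order. The calculation also reports a synchronicity of 0.94 at the transition state, and along the path the bonds change in one stage. Averaged, the two forming bonds have made 27% of their change in bond order on average at the transition state. As to where the saddle point lies: the blind forecast that the transition state would be central does not hold: the transition state is early.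

Does charge move between the partners? At the saddle point partner A has taken up 0.03 e of charge at the transition state, and partner B has given up 0.03 e of charge at the transition state.

Now energies. I fix the convention before I quote any: barriers are counted from the complex of the two partners; unless something else is named they are given in enthalpy, in the gas phase, at ωB97M-V/def2-TZVP//B3LYP-D3(BJ)/def2-SVP. What does bending the partners cost? Between the two bills, the electronic distortion energy of partner B at B3LYP-D3(BJ)/def2-SVP in the gas phase, 12.3 kcal/mol, is smaller than that of partner A, 22.4 kcal/mol.

Where does the path end? The ring closure comes with a reaction energy of -45.8 kcal/mol in enthalpy between the minima at the two ends of the path at ωB97M-V/def2-TZVP//B3LYP-D3(BJ)/def2-SVP in the gas phase.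

Finally the climb itself. I check how it depends on the functional: with the saddle point and the minima on both sides kept as optimised at B3LYP-D3(BJ)/def2-SVP, the barrier in enthalpy above the complex of the two partners in the gas phase comes to 22.8 kcal/mol at B3LYP-D3(BJ)/def2-SVP, 25.9 kcal/mol at M06-2X/6-31G(d), 28.1 kcal/mol at M06-2X/def2-TZVP, 28.1 kcal/mol at ωB97X-D/def2-TZVP and 25.9 kcal/mol at ωB97M-V/def2-TZVP. For the height of the climb, the blind forecast of 14.0 kcal/mol for the barrier in enthalpy above the complex of the two partners at ωB97M-V/def2-TZVP//B3LYP-D3(BJ)/def2-SVP in the gas phase was 11.9 kcal/mol too low.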